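Let us start with what is drawn on the board. In the azide `N#CC[N:8]=[N+:5]=[N-:7]` the cyanomethyl group sits on N8, N5 stands in the middle of the chain of three nitrogens, and N7 is the bare terminal atom. In the alkene `CC(=O)O[CH:9]=[CH2:2]` the ester oxygen sits on C9, and C2 is a plain methylene end. So each partner has one end that carries a substituent and one end that does not.

Both ends of each partner must bond, and that allows two pairings. On the substituted carbon at substituted nitrogen path, `N#CC[N:8]=[N+:5]=[N-:7].CC(=O)O[CH:9]=[CH2:2]>>CC(=O)O[C@H:9]1[N:8](CC#N)[N:5]=[N:7][CH2:2]1`, N8-C9 forms and N7-C2 forms. On the substituted carbon at terminal nitrogen path, `N#CC[N:8]=[N+:5]=[N-:7].CC(=O)O[CH:9]=[CH2:2]>>CC(=O)O[C@@H:9]1[N:7]=[N:5][N:8](CC#N)[CH2:2]1`, N8-C2 forms and N7-C9 forms. In both, C2-C9 and N5-N8 each drop to a single bond. Each pairing has the reacting atoms in a ring of five atoms at its transition state.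

What could we say from the structures alone? The forecaster reasoned that the ester oxygen would push density onto C2 and leave C9 as the electrophilic end. It thought that N7 would be the accepting nitrogen of the azide. The forecaster reasoned that C2 should meet N7 and that C9 should then close on N8. The forecaster argued that the other pairing would mismatch both partners. The forecaster expected that the substituted carbon at substituted nitrogen path would have the lower barrier. It guessed a figure for the gap between the barriers, and it reasoned that the ester oxygen would be a weaker donor than the oxygen of an enol ether.

One convention for the board: unless something else is named, an energy here is an electronic energy at ωB97M-V/def2-TZVP on geometries from B3LYP-D3(BJ)/def2-SVP in the gas phase, and a barrier is counted from the separated molecules. For the barriers themselves, the blind forecast that the substituted carbon at substituted nitrogen path would have the lower barrier holds: the barrier in electronic energy above the separated molecules at ωB97M-V/def2-TZVP//B3LYP-D3(BJ)/def2-SVP in the gas phase on the substituted carbon at terminal nitrogen path, 19.8 kcal/mol, is higher than that on the substituted carbon at substituted nitrogen path, 14.3 kcal/mol. The blind forecast of 2.5 kcal/mol for the gap by which the substituted carbon at substituted nitrogen path would lie below the other, both barriers taken in electronic energy above the separated molecules at ωB97M-V/def2-TZVP//B3LYP-D3(BJ)/def2-SVP in the gas phase, came out 3.0 kcal/mol too small. Side by side on the board, the barrier in electronic energy above the separated molecules at ωB97M-V/def2-TZVP//B3LYP-D3(BJ)/def2-SVP in the gas phase of the substituted carbon at terminal nitrogen path lies 5.5 kcal/mol above that of the substituted carbon at substituted nitrogen path, and the substituted carbon at substituted nitrogen path is favoured over the substituted carbon at terminal nitrogen path, of the paths computed. For comparison, the barrier in electronic energy above the separated molecules at B3LYP-D3(BJ)/def2-SVP in the gas phase on the substituted carbon at terminal nitrogen path, 13.4 kcal/mol, is higher than that on the substituted carbon at substituted nitrogen path, 7.3 kcal/mol. For the ring products `CC(=O)O[C@@H]1CN=NN1CC#N` and `CC(=O)O[C@H]1CN(CC#N)N=N1`, the reaction energy in electronic energy between the separate, relaxed molecules of the two sides at ωB97M-V/def2-TZVP//B3LYP-D3(BJ)/def2-SVP in the gas phase on the substituted carbon at terminal nitrogen path, -33.0 kcal/mol, is higher than that on the substituted carbon at substituted nitrogen path, -39.1 kcal/mol.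

What do the two transition states look like? A word on terms comes in here: by bond order is meant the Wiberg bond order in the IAO basis, by charge the IAO charge, at B3LYP-D3(BJ)/def2-SVP. The transition state is early in both paths. The two paths are about the same in the mean share of their change in bond order that the two forming bonds have made and the charge on N7, all at the transition state. Looking at the new bonds of the other pairing, at the transition state of the substituted carbon at terminal nitrogen path, N8-C2 and N7-C9 are about equally far along. Where the two transition states part, the synchronicity at the transition state of the substituted carbon at substituted nitrogen path, 0.83, is smaller than that at the transition state of the substituted carbon at terminal nitrogen path, 0.97.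

Now we put the charges on the board. The alkene carbons carry 0.10 e on C9 at the transition state of the substituted carbon at substituted nitrogen path and -0.31 e on C2. In the other pairing they carry 0.03 e on C9 at the transition state of the substituted carbon at terminal nitrogen path and -0.27 e on C2. Turning to the nitrogen that holds the cyanomethyl group, the charge on N8 at the transition state of the substituted carbon at terminal nitrogen path, -0.19 e, is more positive than that at the transition state of the substituted carbon at substituted nitrogen path, -0.24 e.

Does the charge on N8 at the transition state go along with the barrier?

In this pair the lower barrier in electronic energy above the separated molecules at ωB97M-V/def2-TZVP//B3LYP-D3(BJ)/def2-SVP in the gas phase goes with the more negative charge on N8 at the transition state.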